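As drawn in `C[N-:8][N+:4]#[C:1]C(F)(F)F.COC(=O)O[CH:3]=[C:2](C)C>>COC(=O)O[C@H:3]1[C:1](C(F)(F)F)=[N:4][N:8](C)[C:2]1(C)C`, a trifluoromethyl group sits on C1 and a methyl group on N8, with N4 joined to both; N4 bears a formal positive charge and N8 a formal negative one. On the other partner C3 carries a hydrogen and the oxygen of a carbonate group, while C2 carries two methyl groups. The step drawn here, read from left to right, is a 1,3-dipolar cycloaddition of a nitrile imine to an alkene. Two bonds form, C1-C3 and N8-C2, C1-N4 drops from a triple to a double bond, and C3-C2 drops to a single bond. The product as drawn holds a five-membered ring with a carbon-nitrogen double bond inside it. The carbonate oxygen stays on C3 and both methyl groups stay on C2.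

The forecaster reasoned that the trifluoromethyl group would make C1 a strong electrophilic end of the dipole. It reasoned that the oxygen on C3 would support positive character building there. Those effects were expected to keep the barrier down. The forecaster argued that forming N8-C2 at a carbon with two methyl groups would add to the barrier, and that the lost conjugation between the oxygen and the double bond would add to it as well. The forecaster reasoned that exchanging two pi components for two new sigma bonds would release energy. The quaternary centre at C2 was expected to take some of that back.

Two quantities now need numbers: the height of the saddle point and the energy of the whole step. Unless something else is named, an energy here is an electronic energy at ωB97M-V/def2-TZVP on geometries from B3LYP-D3(BJ)/def2-SVP in the gas phase and a barrier is counted from the separated molecules. Here the calculation arrives at a barrier that comes to 7.9 kcal/mol in electronic energy above the separated molecules at ωB97M-V/def2-TZVP//B3LYP-D3(BJ)/def2-SVP in the gas phase. The blind forecast of 13.0 kcal/mol for the barrier in electronic energy above the separated molecules at ωB97M-V/def2-TZVP//B3LYP-D3(BJ)/def2-SVP in the gas phase came out 5.1 kcal/mol too high.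

That count starts from the separated molecules. The path itself begins at a minimum, the complex of the two partners, and from this minimum the step faces a barrier that comes to 13.3 kcal/mol in electronic energy above the complex of the two partners at ωB97M-V/def2-TZVP//B3LYP-D3(BJ)/def2-SVP in the gas phase. The level of the geometries offers the same comparison between the two starting points. Counted from the complex of the two partners the barrier in electronic energy at B3LYP-D3(BJ)/def2-SVP in the gas phase is 7.7 kcal/mol higher than counted from the separated molecules. One caution: in a basis of this size each partner borrows the other's basis functions once the two are close, which lowers the complex and the transition state by a few kcal/mol against the separated molecules (basis-set superposition).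

The next question concerns the method applied to fixed structures. Keeping the structures of the saddle point and of the minima on both sides as B3LYP-D3(BJ)/def2-SVP gave them, the barrier in electronic energy above the separated molecules in the gas phase is 2.7 kcal/mol at B3LYP-D3(BJ)/def2-SVP, 11.7 kcal/mol at B3LYP/6-31G(d), 2.0 kcal/mol at B3LYP-D3(BJ)/6-31G(d) and 7.9 kcal/mol at ωB97M-V/def2-TZVP. Two of these values can also be read as shifts from the level of the geometries. In electronic energy in the gas phase, the change from B3LYP-D3(BJ)/def2-SVP to B3LYP/6-31G(d)//B3LYP-D3(BJ)/def2-SVP raises the barrier, counted from the separated molecules, by 9.0 kcal/mol. For the other pairing, in electronic energy in the gas phase, the change from B3LYP-D3(BJ)/def2-SVP to B3LYP-D3(BJ)/6-31G(d)//B3LYP-D3(BJ)/def2-SVP moves the barrier, counted from the separated molecules, by 0.7 kcal/mol: the two values count as about the same.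

Last comes the place where the step leads, the ring of the drawing. The step delivers a reaction energy that comes to -73.3 kcal/mol in electronic energy between the separate, relaxed molecules of the two sides at ωB97M-V/def2-TZVP//B3LYP-D3(BJ)/def2-SVP in the gas phase. The blind forecast of -48.0 kcal/mol for the reaction energy in electronic energy between the separate, relaxed molecules of the two sides at ωB97M-V/def2-TZVP//B3LYP-D3(BJ)/def2-SVP in the gas phase came out 25.3 kcal/mol too high. The path shows a reaction energy that comes to -67.4 kcal/mol in electronic energy between the minima at the two ends of the path at ωB97M-V/def2-TZVP//B3LYP-D3(BJ)/def2-SVP in the gas phase. Another level gives a reaction energy that comes to -60.7 kcal/mol in electronic energy between the minima at the two ends of the path at B3LYP-D3(BJ)/def2-SVP in the gas phase.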